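What did the forecaster have in front of it? Two drawn molecules, the product, the list of bonds that change, the method and the question. What did it lack? Every computed number. I want to walk the same road and then check each stop.

The structures come before anything else. Partner A is `O=[C:7]=[CH:5]F`, which bears C5 and C7, and partner B is `[CH:4]1=[CH:3]OCC1`, which bears C3 and C4. The whole change is `O=[C:7]=[CH:5]F.C1C[CH:4]=[CH:3]O1>>O=[C:7]1[C@H:5](F)[C@H:4]2CCO[C@@H:3]12`. In partner A, C7 is the middle carbon, doubly bonded to oxygen on one side and to C5 on the other. C5 carries the fluorine and one hydrogen. In partner B, C3 is bonded to the ring oxygen. C4 is the other carbon of the double bond. The ring of partner B has five members. Two bonds form: C5-C4 forms, C7-C3 forms. That closes a four-membered ring, so the product is a cyclobutanone fused to the oxygen ring. C5-C7 drops to a single bond. C3-C4 drops to a single bond.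

Now the forecast. The forecaster reasoned that C7 is the electrophilic carbon of partner A and that C5 is its nucleophilic end. It reasoned that the ring oxygen pushes electron density toward C4, so that C4 should be the nucleophilic carbon of partner B. The forecaster thought that C3 would be the carbon to carry positive charge. To the forecaster, joining C7 to C3 worked against that polarity. It therefore expected only weak help from charge transfer on the way. It expected a barrier above what the other pairing of the ends would cost. The loss of entropy on joining two molecules should add to that, it thought.

On geometry, the forecaster pictured C7 going in front. It expected the bond from C7 to C3 to be the more developed one at the saddle point, since C7 was thought to be the reactive end and C3 could take up positive charge, though that second reason is mistaken: attack by C7 at C3 would leave the positive charge on C4. It expected the contact from C5 to C4 to stay long, with ring closure coming afterwards. The forecaster argued that fluorine pulls inductively on C5 and should hold that carbon back. The forecaster judged that one advanced bond and one lagging bond would leave the reorganisation about midway. Its call for the transition state was central.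

Now I check, beginning with geometry. I take the bond at C7. The optimised saddle point has a C7-C3 distance of 1.78 Å at the transition state. On this length, the forecast of 1.85 Å for C7-C3 was 0.07 Å too long, which counts as a hit. Then the other new bond. The same structure shows a C5-C4 distance of 2.57 Å. The forecast of 2.50 Å for C5-C4 was 0.07 Å too short, which counts as a hit.

Lengths are one measure. I also want to know how far the bonding has come. A convention is needed here: by bond order is meant the Wiberg bond order in the IAO basis, by charge the IAO charge, at B3LYP-D3(BJ)/def2-SVP. By that measure, C7-C3 has made 61% of its change in bond order at the transition state, and C5-C4 has made 26% of its change in bond order. For the pair, the two forming bonds have made 43% of their change in bond order on average. What does that make of the place of the saddle point on the path? The blind forecast that the transition state would be central holds: this is a central transition state.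

Charge is the next quantity I look up. In the calculation, partner B has given up 0.23 e of charge at the transition state.

What remains is the height. I fix the terms before any energy: unless something else is named, an energy here is a free energy (low modes after Grimme, 1 atm) at ωB97X-D/def2-TZVP on geometries from B3LYP-D3(BJ)/def2-SVP in the gas phase, and a barrier is counted from the complex of the two partners. I start with the cost of bending each molecule into its shape at the saddle point. The electronic distortion energy of partner B at B3LYP-D3(BJ)/def2-SVP in the gas phase, 11.6 kcal/mol, is smaller than that of partner A, 24.4 kcal/mol. Against that cost stands an electronic interaction energy of -25.3 kcal/mol between the two distorted partners at the transition state at B3LYP-D3(BJ)/def2-SVP in the gas phase. The electronic climb comes out as a 10.8 kcal/mol barrier in electronic energy above the separated molecules at B3LYP-D3(BJ)/def2-SVP in the gas phase. The ring closure ends with a -26.8 kcal/mol reaction energy in free energy (low modes after Grimme, 1 atm) between the minima at the two ends of the path at ωB97X-D/def2-TZVP//B3LYP-D3(BJ)/def2-SVP in the gas phase. And the quantity that was asked for: the calculation gives a 22.6 kcal/mol barrier in free energy (low modes after Grimme, 1 atm) above the complex of the two partners at ωB97X-D/def2-TZVP//B3LYP-D3(BJ)/def2-SVP in the gas phase. For the barrier, the blind forecast of 22.0 kcal/mol for the barrier in free energy (low modes after Grimme, 1 atm) above the complex of the two partners at ωB97X-D/def2-TZVP//B3LYP-D3(BJ)/def2-SVP in the gas phase was 0.6 kcal/mol too low, which counts as a hit.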